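Each partner brings a reacting carbon with its own neighbours. In `N#CC[C:5]#[N+:7][S-:9]`, C5 carries a methylene group that in turn bears a cyano group, and C5 is drawn with a triple bond to N7. N7 holds the formal positive charge and S9, the terminal atom, the formal negative charge. In `C1CC[C:4](=[O:3])C1`, C4 is the carbonyl carbon of a five-membered ring, with a ring methylene group on either side, and O3 is its oxygen. The whole change as drawn is `N#CC[C:5]#[N+:7][S-:9].C1CC[C:4](=[O:3])C1>>N#CC[C:5]1=[N:7][S:9][O:3][C:4]12CCCC2`.

As drawn, from left to right, this step is a 1,3-dipolar cycloaddition of a nitrile sulfide to a carbonyl group. This way round is computed here as a rival to the other one; whether partners of these two kinds take it in an experiment is not said here.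

Reading across the arrow, two bonds form: C5-C4 joins the two carbons, and S9-O3 joins the sulfur to the carbonyl oxygen. C4-O3 drops to a single bond. C5-N7, drawn triple on the left, is drawn double on the right, while N7 and S9 stay joined and carry no formal charges. The product as drawn holds two five-membered rings that share one carbon: the original carbon ring, and a new ring of two carbons, one nitrogen, one sulfur and one oxygen. The cyano group and its methylene stay as they are drawn, now attached to the new ring. The drawing leaves open what the change costs in energy and where on the path the barrier lies.

Two conventions are needed to follow the path. Energies are given in electronic energy at B3LYP-D3(BJ)/def2-SVP in the gas phase, unless something else is named, and a barrier is counted from the complex of the two partners. Charges are IAO charges and bond orders are Wiberg bond orders in the IAO basis.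

The atoms to watch on the way up are C5 and C4 on one side, S9 and O3 on the other. 27% into the stretch of the path in which the bonds change, the electronic energy at B3LYP-D3(BJ)/def2-SVP in the gas phase stands at 27.1 kcal/mol above the complex of the two partners; C5-C4 is 2.26 Å long (bond order 0.19), S9-O3 is 2.53 Å long (0.13). Where does the transition state lie? The transition state comes at 44% of the stretch of the path in which the bonds change. How high does it stand? The calculation gives a 30.3 kcal/mol barrier in electronic energy above the complex of the two partners at B3LYP-D3(BJ)/def2-SVP in the gas phase. Beside it stands a 32.6 kcal/mol barrier in electronic energy above the complex of the two partners at ωB97M-V/def2-TZVP//B3LYP-D3(BJ)/def2-SVP in the gas phase. How far have the bond changes come at that saddle point? Judged by how far the bond changes have come at the transition state, 38% on average (under 40% early, over 60% late), the transition state is early; the per cent of the stretch says where it lies on the way, which is another measure. In the calculation, along the path the bonds change in one stage.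

Beyond the saddle point, C5-C4 and S9-O3 are again the bonds to read. 98% into the stretch of the path in which the bonds change, the electronic energy at B3LYP-D3(BJ)/def2-SVP in the gas phase stands at 4.4 kcal/mol above the complex of the two partners; C5-C4 is 1.54 Å long (bond order 0.95), S9-O3 is 1.92 Å long (0.77). The point at 98% of that stretch is not the path's end: its energy stands 8.3 kcal/mol above the minimum at the product end of the path. The step as a whole has a reaction energy in electronic energy between the minima at the two ends of the path at B3LYP-D3(BJ)/def2-SVP in the gas phase that comes to -3.9 kcal/mol. With the geometries unchanged, a better level, ωB97M-V/def2-TZVP, gives this step a reaction energy of -17.2 kcal/mol.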